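Reading `C[C@@H:8]1[S:7][CH:9]=[C:2]1c1cccnc1>>C/[CH:8]=[C:2](\c1cccnc1)[CH:9]=[S:7]` from left to right, the one bond that has to break is S7-C8, and no pair of atoms that start apart ends up joined. The starting material is a four-membered ring of one sulfur and three carbons. C8 carries a methyl group and a hydrogen, C2 carries a pyridine ring, and C9 carries a hydrogen. Comparing the two drawings, S7-C9 rises to a double bond, C2-C8 rises to a double bond, and C9-C2 drops to a single bond. As drawn, from left to right, this step is a four-electron ring opening of a 2H-thiete.

Three questions come to mind for anyone planning to handle this ring. How long does S7-C8 get before the ring lets go? How far have the neighbouring bonds moved by then? And which end of the breaking bond ends up with the electrons?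

The optimised structures have S7-C8 at 1.89 Å at the reactant end of the path and S7-C8 at 2.48 Å at the transition state. The bond orders are of Wiberg's kind, in the IAO basis and the charges are IAO charges, at B3LYP-D3(BJ)/def2-SVP. The breaking bond comes out as S7-C8 with a bond order of 0.55 at the transition state, and S7-C8 has covered 49% of the way to its product bond order. Around the ring, the calculation has S7-C9 with a bond order of 1.41, C2-C8 with a bond order of 1.25 and C9-C2 with a bond order of 1.48. The transition state is central, and the path has a single stage.

Now the charges at the two ends of the breaking bond. The sulfur end carries a charge of 0.11 e on S7 at the reactant end of the path and then a charge of -0.06 e on S7 at the transition state. The carbon end has a charge of -0.13 e on C8 at the reactant end of the path and then a charge of -0.01 e on C8 at the transition state.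

All of this comes at a price, and the next question is how high it is. What follows is free energy (harmonic, 1 atm) at ωB97M-V/def2-TZVP on geometries from B3LYP-D3(BJ)/def2-SVP in the gas phase, with each barrier counted from the reactant at its lowest located minimum, wherever nothing else is named. Getting over the top of this step takes a 26.4 kcal/mol barrier in free energy (harmonic, 1 atm) above the reactant at its lowest located minimum at ωB97M-V/def2-TZVP//B3LYP-D3(BJ)/def2-SVP in the gas phase. Where does the step end, compared with the ring we started from? The open-chain product comes in with a reaction energy of -1.5 kcal/mol in free energy (harmonic, 1 atm) between the reactant and the product, each at its lowest located minimum at ωB97M-V/def2-TZVP//B3LYP-D3(BJ)/def2-SVP in the gas phase.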